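`C[C:1](C)=[C:2](N)/[CH:5]=[CH:7]/N`

Two methyl groups sit on C1, one amino group on C2 and a second amino group on C7 in the step `C[C:1](C)=[C:2](N)/[CH:5]=[CH:7]/N>>C[C:1]1(C)[C:2](N)=[CH:5][CH:7]1N`. In this step, as in every member of its class, a carbon-carbon bond forms, a carbon-carbon single bond becomes a double bond and two carbon-carbon double bonds become single bonds; the members are steps that start from one molecule, all from a public data set and recomputed here. The class takes in which changing bonds share an atom and leaves out all else in a structure; in size the members go up to 10 non-hydrogen atoms. The reactant is an open chain of four carbons in the order C1, C2, C5, C7, a diene with its double bonds at C2-C1 and C5-C7 and a single bond at C2-C5 between them. C1 and C7 are the two ends of the diene. C5 bears one hydrogen, C7 bears one hydrogen beside its amino group, and C1 and C2 bear none. The two ends join: the C1-C7 bond forms, closing the chain on itself. C2-C1 drops to a single bond, C5-C7 drops to a single bond, and C2-C5 rises to a double bond. What is new in the product, a cyclobutene, is its ring of four carbons: C1 now has four carbon neighbours, C7 has a hydrogen, an amino group and two ring carbons as neighbours, and the one double bond of the ring joins C2, with its amino group, to C5. The geometries come from B3LYP-D3(BJ)/def2-SVP; the barriers, electronic energies in the gas phase, count from the minimum at the reactant end of the path. 34.4 kcal/mol at M06-2X/def2-TZVP, 33.2 kcal/mol at ωB97M-V/def2-TZVP: this step's barrier moves by -1.2 kcal/mol between the two. Its class, 388 steps computed alike, has a median of -1.5 kcal/mol for that change, with eight of ten from -1.9 kcal/mol to -1.1 kcal/mol: this step lies inside that span. The barrier at M06-2X/def2-TZVP with the class's median added came within 0.4 kcal/mol of the barrier at ωB97M-V/def2-TZVP in eight of ten or more of these steps: allow for as much on a next step of the class. Left as it stands, this step's 34.4 kcal/mol at M06-2X/def2-TZVP lies 1.2 kcal/mol from its barrier at ωB97M-V/def2-TZVP; adding the median gives 32.9 kcal/mol and leaves 0.3 kcal/mol: within the allowance. This step is one of the 388 steps counted.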